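`CC(=O)[C@H:6]([CH2:5]c1ccccc1)[O:3][CH:4]=[O:7]`

The ring in which the bonds change holds six atoms at the saddle point, running H5, C5, C6, O3, C4, O7 and back to H5, and in the transition state the acetyl carbonyl group is s-cis to the forming C5-C6 double bond; the reaction as drawn is `CC(=O)[C@H:6]([CH2:5]c1ccccc1)[O:3][CH:4]=[O:7]>>CC(=O)/[CH:6]=[CH:5]/c1ccccc1.[O:3]=[CH:4][OH:7]`.

As drawn, from left to right, this step is an ester pyrolysis (syn elimination of an acid from a carboxylic or carbonic ester).

The reactant `CC(=O)[C@H:6]([CH2:5]c1ccccc1)[O:3][CH:4]=[O:7]` is a single molecule, a methyl ketone on a chain of four carbons with a formate ester on the carbon next to the ketone carbonyl. That carbon is C6, a stereocentre as drawn. It bears O3, one hydrogen, the acetyl group and C5. C5 is a methylene carbon with the phenyl group, H5 and a second hydrogen. O3 is the ester oxygen and joins C6 to the formyl carbon C4. C4 carries one hydrogen and a double bond to O7, the carbonyl oxygen of the ester. The acetyl group and the phenyl group are no part of the reacting atoms.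

H5-C5 breaks and H5-O7 forms. C6-O3 breaks as well. C5-C6 rises to a double bond, O3-C4 rises to a double bond, and C4-O7 drops to a single bond. One molecule gives two. The enone `CC(=O)/[CH:6]=[CH:5]/c1ccccc1` has the new C5-C6 double bond, with the acetyl group and one hydrogen on C6, the phenyl group and one hydrogen on C5, and these two groups trans as drawn; C6 is a stereocentre no longer. Formic acid `[O:3]=[CH:4][OH:7]` has C4 bearing O3 as its carbonyl oxygen, and O7 bearing the former H5 as its hydroxyl group.

Counted from the reactant at its lowest located minimum; in this class one molecule passes through the saddle point; all at B3LYP-D3(BJ)/def2-SVP in the gas phase, the geometries and harmonic frequencies too.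

Zero-point energy is what a molecule's vibrations keep at absolute zero; a barrier takes in its change from starting point to saddle point.

In electronic energy 45.3 kcal/mol, with zero-point energy 40.8 kcal/mol: this reaction's correction comes to -4.5 kcal/mol.

In the 208 reactions counted for this class the median correction is -4.7 kcal/mol, four in five from -5.1 kcal/mol to -4.2 kcal/mol.

Among these reactions a correction of -4.7 kcal/mol brought the electronic barrier to the one with zero-point energy, within a margin of 0.5 kcal/mol, in at least four cases in five.

For this reaction the median correction gives 40.6 kcal/mol, the computed barrier 40.8 kcal/mol: a gap of 0.2 kcal/mol, inside the margin.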